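The alcohol `N#Cc1cccc([CH2:9][OH:5])c1` carries a hydroxyl group and a hydrogen on its benzylic carbon C9, and next to C9 stands a benzene ring with a cyano group. The aldehyde `[O:7]=[CH:8]C1CC1` has a cyclopropyl ring directly on its carbonyl carbon C8. In the other member the alcohol stays and the aldehyde is `COC[CH:8]=[O:7]`, with a methoxymethyl group on C8.

What happens to these atoms? The cyclopropyl reaction is drawn as `N#Cc1cccc([CH2:9][OH:5])c1.C1CC1[CH:8]=[O:7]>>N#Cc1cccc([CH:9]=[O:5])c1.C1CC1[CH2:8][OH:7]`. H9-C8 and H5-O7 form, while H9-C9 and O5-H5 break. C9-O5 rises to a double bond and C8-O7 drops to a single bond. The varied group therefore stands on an atom that gains a bond.

What should that group do to the barrier? The forecaster reasoned that the cyclopropyl ring orbitals would conjugate with the carbonyl and push density toward C8. It argued that this would make C8 a poorer acceptor of H9. The forecaster thought that the ether oxygen of the methoxymethyl group would withdraw density from C8. It also expected a nearby oxygen lone pair to stabilise the negative charge developing on O7, but this was a mistake, as a lone pair repels such a charge. The forecaster expected the methoxymethyl member to have the lower barrier and put a figure on the gap. Energies are given in electronic energy at ωB97M-V/def2-TZVP//B3LYP-D3(BJ)/def2-SVP in the gas phase and a barrier is counted from the separated molecules, unless something else is named. As to the direction, the blind forecast that the methoxymethyl member would have the lower barrier holds: the barrier in electronic energy above the separated molecules at ωB97M-V/def2-TZVP//B3LYP-D3(BJ)/def2-SVP in the gas phase for the methoxymethyl member, 22.3 kcal/mol, is lower than that for the cyclopropyl member, 28.2 kcal/mol. The blind forecast of 2.0 kcal/mol for the gap by which the methoxymethyl member would lie below the other, both barriers taken in electronic energy above the separated molecules at ωB97M-V/def2-TZVP//B3LYP-D3(BJ)/def2-SVP in the gas phase, came out 3.9 kcal/mol too small. In the calculation, the barrier in electronic energy above the separated molecules at ωB97M-V/def2-TZVP//B3LYP-D3(BJ)/def2-SVP in the gas phase of the cyclopropyl member lies 5.9 kcal/mol above that of the methoxymethyl member.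

What do the two transition states look like around C8? The question here is how far H9 has travelled between C9 and C8. By bond order is meant the Wiberg bond order in the IAO basis, at B3LYP-D3(BJ)/def2-SVP. The two members are about the same in the H9-C8 distance, the H9-C9 distance, the share of its change in bond order that H9-C8 has made and the share of its change in bond order that H9-C9 has made, all at the transition state. The computed saddle points show 1.35 Å for H9-C8 and 1.17 Å for H5-O7 and 1.35 Å for H9-C9 and 1.21 Å for O5-H5 at the transition state of the cyclopropyl member, against 1.34 Å for H9-C8 and 1.21 Å for H5-O7 and 1.35 Å for H9-C9 and 1.18 Å for O5-H5 at the transition state of the methoxymethyl member.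

The atom to look at next is H5, passing from O5 to O7. H5-O7 at the transition state of the cyclopropyl member, 1.17 Å, is shorter than that bond at the transition state of the methoxymethyl member, 1.21 Å. The share of its change in bond order that H5-O7 has made at the transition state of the cyclopropyl member, 53%, is larger than that at the transition state of the methoxymethyl member, 47%. For the bond that H5 leaves, the share of its change in bond order that O5-H5 has made at the transition state of the cyclopropyl member, 53%, is larger than that at the transition state of the methoxymethyl member, 46%.

How evenly do the bonds change within each member? H5-O7 and O5-H5 are about equally far along at the transition state of the cyclopropyl member, and H9-C9 and H9-C8 are about equally far along at the transition state of the cyclopropyl member. H5-O7 and O5-H5 are about equally far along at the transition state of the methoxymethyl member, and H9-C9 and H9-C8 are about equally far along at the transition state of the methoxymethyl member. On the position along the path, the transition state is central in both members.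

Where does each step end? The reaction energy in electronic energy between the separate, relaxed molecules of the two sides at ωB97M-V/def2-TZVP//B3LYP-D3(BJ)/def2-SVP in the gas phase for the cyclopropyl member, 0.8 kcal/mol, is higher than that for the methoxymethyl member, -6.0 kcal/mol.

What remains is the level of the geometries, where the barrier in electronic energy above the separated molecules at B3LYP-D3(BJ)/def2-SVP in the gas phase for the methoxymethyl member, 12.7 kcal/mol, is lower than that for the cyclopropyl member, 19.6 kcal/mol.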